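`c1ccc([C:8]#[N+:2][CH2-:6])cc1.O=C[CH:7]=[CH2:4]>>O=C[C@@H:7]1[C:8](c2ccccc2)=[N:2][CH2:6][CH2:4]1`

`c1ccc([C:8]#[N+:2][CH2-:6])cc1.N#CC[CH:7]=[CH2:4]>>N#CC[C@@H:7]1[C:8](c2ccccc2)=[N:2][CH2:6][CH2:4]1`

Taken from left to right as drawn, each of the two reactions is a 1,3-dipolar cycloaddition of a nitrile ylide to an alkene.

One group separates the two reactions: the alkene carbon C7 bears a formyl group in the formyl member and a cyanomethyl group in the cyanomethyl member. The left-hand side of each reaction holds two separate molecules. One is the nitrile ylide, with a formal positive charge on N2, a formal negative charge on the methylene carbon C6, and the phenyl-bearing carbon C8 triply bonded to N2. The other is the alkene, with its double bond between C7 and the terminal carbon C4. The right-hand side of each reaction holds one neutral molecule with a five-membered ring that contains one nitrogen. That ring runs from C7 through C8, N2, C6 and C4 back to C7. Two bonds form, C8-C7 and C6-C4, and none breaks. C7-C4 drops to a single bond. The triple bond of the ylide stands as a ring double bond in the product, and both formal charges are gone. On each side the changed group is attached directly to C7, an atom whose bonds change: through the formyl carbon in the formyl member, and through a methylene carbon in the cyanomethyl member, with the cyano group attached to that methylene carbon.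

At neither level is a structure relaxed again: reactants and products stand as optimised at B3LYP-D3(BJ)/def2-SVP; lower means further towards the negative; at 1.0 kcal/mol or less apart, two reaction energies are too close to call; both reaction energies are defined alike: the difference between the separate, relaxed molecules of the two sides, with the left-hand side subtracted; what is compared throughout is the electronic reaction energy in the gas phase.

At B3LYP-D3(BJ)/def2-SVP the reaction energy of the formyl member is -69.8 kcal/mol and that of the cyanomethyl member -72.7 kcal/mol; the difference comes to 2.9 kcal/mol, and the lower value belongs to the cyanomethyl member.

At B3LYP-D3(BJ)/def2-TZVP, -64.2 kcal/mol is computed as the reaction energy of the formyl member, -67.7 kcal/mol as that of the cyanomethyl member; the difference comes to 3.5 kcal/mol, and the lower value belongs to the cyanomethyl member.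

Run the cyanomethyl member's reaction forwards and the formyl member's backwards, on paper: the energy of that exchange is the cyanomethyl member's reaction energy less the formyl member's.

The shifts from B3LYP-D3(BJ)/def2-SVP to B3LYP-D3(BJ)/def2-TZVP are +5.6 kcal/mol (the formyl member) and +5.0 kcal/mol (the cyanomethyl member); the difference between the two changes by 0.6 kcal/mol, from -2.9 kcal/mol to -3.5 kcal/mol.

For 328 counted pairs from 315 reactions of the class, signs aside, the median is 5.0 kcal/mol for a reaction energy's shift and 0.5 kcal/mol for a difference's change, and 1.1 kcal/mol bounds the change in eight pairs out of ten; a lower member can be named at B3LYP-D3(BJ)/def2-SVP in 225 pairs: at B3LYP-D3(BJ)/def2-TZVP the same member is lower in 195, the other in none, and the call is too close in 30; the pairs counted for the class include this pair.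

Given a further pair from this class, carry the difference at B3LYP-D3(BJ)/def2-SVP over unchanged; eight times out of ten the difference at B3LYP-D3(BJ)/def2-TZVP lies within 1.1 kcal/mol of that; the lower member stays the lower in 195 of 225 pairs that can be ranked; single reaction energies are shifted at least twice as much, 5.0 kcal/mol against 0.5 kcal/mol in the median; the 1.1 kcal/mol reflects how the differences scatter, not how accurate either level is.

Carried over unchanged, this pair's difference would be off by 0.6 kcal/mol, within the 1.1 kcal/mol allowed; the ranking is the same both times: the cyanomethyl member lies lower at B3LYP-D3(BJ)/def2-SVP and at B3LYP-D3(BJ)/def2-TZVP.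

How often such an estimate holds was counted on some computed cases of the class; for further cases it may hold less often.

With the geometries unchanged, a better level, ωB97M-V/def2-TZVP, gives reaction energies of -75.7 kcal/mol for the formyl member and -78.5 kcal/mol for the cyanomethyl member.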